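As drawn in `COC(OC)[C:5](=[CH2:9])[CH2:3][S@@:1](C)=[O:6]>>COC(OC)[C:5]([CH2:9][O:6][S:1]C)=[CH2:3]`, C5, the middle carbon of the allyl part, carries a dimethoxymethyl group, a single carbon bearing two methoxy groups and one hydrogen. This acetal carbon is the one carbon substituent on the allyl part of the reactant, an allyl methyl sulfoxide. On one side of C5 stands C9, a methylene end joined to C5 by the double bond and bearing two hydrogens. On the other side stands C3, a methylene carbon joined to C5 by a single bond and to the sulfur S1. The sulfur is drawn with a defined configuration and carries a methyl group, C3 and the oxygen O6, to which it is doubly bonded. In the one step drawn, C9-O6 forms and C3-S1 breaks, and the reacting atoms S1, C3, C5, C9 and O6 make up a ring of five atoms at the transition state. Along the allyl part, C9-C5 drops to a single bond and C5-C3 rises to a double bond, while S1-O6 drops to a single bond. The product is a sulfenate ester: O6 now links C9 to S1, C3 is a terminal methylene, and S1 bears O6 and the methyl group alone.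

The numbers of 32 reactions of our own computing, each, as drawn, a [2,3]-sigmatropic rearrangement of an allylic sulfoxide or selenoxide (the Mislow-Evans type), stand together on a card (a summary in numbers, counted over reactions of one class) of this reaction's class; without exception they start from an allyl methyl sulfoxide with a group on the middle carbon or an (E) group on the far end carbon of the allyl part, or a sulfoxide with an unsubstituted allyl group and a carbon group other than methyl on sulfur; in all they have 11 to 15 non-hydrogen atoms. A barrier counts from the minimum at the reactant end of the path; all energies are electronic, at ωB97M-V/def2-TZVP//B3LYP-D3(BJ)/def2-SVP in the gas phase. Eight of ten barriers of the card lie between 23.0 kcal/mol and 26.3 kcal/mol; the median is 24.4 kcal/mol. Estimating each member by the median of all the others gives a mean absolute error of 1.3 kcal/mol, and 81% of the members come out within two kcal/mol. For this reaction the estimate, the median of the other members, is 24.3 kcal/mol. This reaction's own calculation finds a barrier of 25.1 kcal/mol. This reaction's barrier falls inside the span of eight of ten of the card's barriers. Estimate and calculation lie 0.8 kcal/mol apart, the estimate too low; on the mean the card errs by 1.3 kcal/mol, so this miss is the smaller. At the saddle point, the card has C9-O6 between 2.03 Å and 2.13 Å in eight of ten reactions and estimates 2.06 Å; calculated: 2.05 Å; the card has C3-S1 between 2.44 Å and 2.61 Å in eight of ten reactions and estimates 2.48 Å; calculated: 2.52 Å.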